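The bonds to make and break are all in this drawing: `CC(=O)[N-:5][N+:9](C)=[CH2:3].C[C:2](C=O)=[CH2:8]>>CC(=O)[N:5]1[N:9](C)[CH2:3][CH2:8][C@@:2]1(C)C=O`. C3-C8 forms between the two methylene carbons. N5-C2 forms between the nitrogen that carries the acetyl group and the carbon that carries the methyl and formyl groups. C3-N9 drops to a single bond, and C8-C2 drops to a single bond. The drawing shows no bond cut outright, and the plus and minus charges on N9 and N5 are gone on the right-hand side. N5, N9, C3, C8 and C2 end up in one five-membered ring, and C2 becomes a stereocentre.

The step drawn here, read from left to right, is a 1,3-dipolar cycloaddition of an azomethine imine to an alkene.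

Reading this as someone who makes molecules, I have two practical questions. What does it cost to get these two partners to the saddle point, and how much energy comes out at the end? And if another paper used a different level of theory, how different do those two numbers look for this step?

The saddle point and the minima on both sides were optimised at B3LYP-D3(BJ)/def2-SVP, and every other level here is a single point on those structures. The saddle point is exo, with formyl as the reference group, and s-trans. Unless the sentence names something else, read every energy as electronic energy at B3LYP-D3(BJ)/def2-SVP in the gas phase and every barrier as measured from the separated molecules. The starting figure is a 3.0 kcal/mol barrier above the separated molecules, in electronic energy at B3LYP-D3(BJ)/def2-SVP in the gas phase. On the product side the calculation arrives at a reaction energy that comes to -43.0 kcal/mol between the separate, relaxed molecules of the two sides, in electronic energy at B3LYP-D3(BJ)/def2-SVP in the gas phase.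

Now the single points. A change of basis set comes first, and it brings an 8.1 kcal/mol barrier above the separated molecules, in electronic energy at B3LYP-D3(BJ)/def2-TZVP//B3LYP-D3(BJ)/def2-SVP in the gas phase. Beside that barrier stands a reaction energy that comes to -33.9 kcal/mol between the separate, relaxed molecules of the two sides, in electronic energy at B3LYP-D3(BJ)/def2-TZVP//B3LYP-D3(BJ)/def2-SVP in the gas phase. As a shift, in electronic energy in the gas phase, the change from B3LYP-D3(BJ)/def2-SVP to B3LYP-D3(BJ)/def2-TZVP//B3LYP-D3(BJ)/def2-SVP raises the barrier, counted from the separated molecules, by 5.1 kcal/mol.

The next single point keeps that basis set, changes the functional and yields a 6.2 kcal/mol barrier above the separated molecules, in electronic energy at PBE0-D3(BJ)/def2-TZVP//B3LYP-D3(BJ)/def2-SVP in the gas phase. For the whole step the calculation has a reaction energy that comes to -44.4 kcal/mol between the separate, relaxed molecules of the two sides, in electronic energy at PBE0-D3(BJ)/def2-TZVP//B3LYP-D3(BJ)/def2-SVP in the gas phase. Read as a shift, in electronic energy in the gas phase, the change from B3LYP-D3(BJ)/def2-SVP to PBE0-D3(BJ)/def2-TZVP//B3LYP-D3(BJ)/def2-SVP raises the barrier, counted from the separated molecules, by 3.2 kcal/mol.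

The last single point on my page, for the same saddle point, yields a 12.9 kcal/mol barrier above the separated molecules, in electronic energy at B3LYP/6-31G(d)//B3LYP-D3(BJ)/def2-SVP in the gas phase. The two sides of the reaction are separated by a reaction energy that comes to -32.4 kcal/mol between the separate, relaxed molecules of the two sides, in electronic energy at B3LYP/6-31G(d)//B3LYP-D3(BJ)/def2-SVP in the gas phase. Set against the starting figure, in electronic energy in the gas phase, the change from B3LYP-D3(BJ)/def2-SVP to B3LYP/6-31G(d)//B3LYP-D3(BJ)/def2-SVP raises the barrier, counted from the separated molecules, by 9.9 kcal/mol.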